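`CC(=O)[CH:5]=[N+:2]=[N-:3].COC[C:9]#[N:4]`

As drawn, the carbon C5 of the diazo compound `CC(=O)[CH:5]=[N+:2]=[N-:3]` bears one hydrogen and an acetyl group, whose carbonyl carbon is bonded directly to C5. The nitrile `COC[C:9]#[N:4]` carries a methoxymethyl group on its carbon C9, through a methylene carbon bonded directly to C9. The step is `CC(=O)[CH:5]=[N+:2]=[N-:3].COC[C:9]#[N:4]>>COC[C:9]1=[N:4][N:3]=[N:2][C@@H:5]1C(C)=O`. As drawn, from left to right, this step is a 1,3-dipolar cycloaddition of a diazo compound to a nitrile.

The diazo unit is a chain of three atoms, C5, N2 and N3, with a formal positive charge on the central N2 and a formal negative charge on the terminal N3. C5-N2 and N2-N3 are both drawn as double bonds. The nitrile unit is the pair C9 and N4, joined by a triple bond, and N4 bears no substituent. The two ends of the chain are the atoms that bond to this pair: carbon goes to carbon and nitrogen to nitrogen. Two bonds form, C5-C9 and N3-N4. C5-N2 drops to a single bond, and C9-N4 goes from a triple bond to a double bond. N2-N3 is drawn as a double bond on both sides of the arrow. The acetyl and methoxymethyl groups hold none of the bonds that change. At the saddle point the reacting atoms form a ring of five atoms, and the acetyl carbonyl group is s-trans to the reacting C5-N2 double bond.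

New in the product is a neutral ring of five atoms, closed by the two new bonds. C5 now bears hydrogen, the acetyl group, N2 and C9, and it is drawn as a stereocentre with one configuration. C9 bears the methoxymethyl group, C5 and N4.

Counted from the separated molecules: electronic energies, gas phase, geometries from B3LYP-D3(BJ)/def2-SVP throughout. From B3LYP-D3(BJ)/def2-SVP to ωB97M-V/def2-TZVP this step's barrier goes from 19.1 kcal/mol to 23.4 kcal/mol: by +4.3 kcal/mol. The class's own record, 47 steps computed alike: a median move of +3.5 kcal/mol, eight of ten from +2.8 kcal/mol to +7.6 kcal/mol: this step lies inside that span. A next step of this class computed alike: its barrier at B3LYP-D3(BJ)/def2-SVP plus the class's median, give or take 4.1 kcal/mol, is what to expect at ωB97M-V/def2-TZVP: it held in eight of ten or more of these steps. This step's own sum, 22.6 kcal/mol, misses its barrier at ωB97M-V/def2-TZVP by 0.8 kcal/mol: within the allowance; with nothing added the two barriers lie 4.3 kcal/mol apart; this step is itself among the 47 steps counted.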